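Let us look at what sits on the reacting atoms in `O=[N+]([O-])c1ccc([N:2]=[N+:3]=[N-:7])cc1.C[C:1]#[C:6]c1ccoc1>>C[c:1]1[n:7][n:3][n:2](-c2ccc([N+](=O)[O-])cc2)[c:6]1-c1ccoc1`. N2 of the azide carries a benzene ring with a nitro group across from it, N3 is the middle nitrogen, and N7 is the bare end of the chain. In the alkyne, C1 carries a methyl group and C6 carries a furan ring. Two bonds form, N2-C6 and N7-C1. On the right of the arrow, the benzene ring on N2 and the furan ring on C6 stand on neighbouring ring atoms.

The step drawn here, read from left to right, is a 1,3-dipolar cycloaddition of an azide to an alkyne.

What would one expect from these structures alone? The forecaster reasoned that the nitro group would pull electron density from the azide and lower its empty orbital. It reasoned that the furan ring would donate into the alkyne and raise its filled orbital. The forecaster expected this pairing to narrow the orbital gap and lower the barrier. The forecaster reasoned that the two rings would have to twist out of plane, at some cost in the transition state. It thought that this cost would offset the orbital gain. For the reaction energy, the forecaster reasoned that a pi bond of the alkyne and the weak azide pi system would be traded for two new bonds and an aromatic ring. It expected the adjacent rings to give back some of that energy through lost conjugation.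

Now we turn to the calculation. Unless the sentence names something else, read every energy as electronic energy at ωB97M-V/def2-TZVP on geometries from B3LYP-D3(BJ)/def2-SVP in the gas phase and every barrier as measured from the separated molecules.

The saddle point of this step lies at a 19.3 kcal/mol barrier at ωB97M-V/def2-TZVP//B3LYP-D3(BJ)/def2-SVP in the gas phase, in electronic energy, above the separated molecules. The blind forecast of 26.0 kcal/mol for the barrier in electronic energy above the separated molecules at ωB97M-V/def2-TZVP//B3LYP-D3(BJ)/def2-SVP in the gas phase proved 6.7 kcal/mol too high.

Next we keep the structures as they are and change only the method. Level after level on the same structures (the saddle point and the minima on both sides, from B3LYP-D3(BJ)/def2-SVP), the barrier in electronic energy above the separated molecules in the gas phase reads 12.9 kcal/mol at B3LYP-D3(BJ)/def2-SVP, 16.0 kcal/mol at B3LYP-D3(BJ)/def2-TZVP, 19.1 kcal/mol at M06-2X/6-311+G(d,p), 13.4 kcal/mol at PBE0-D3(BJ)/def2-SVP and 19.3 kcal/mol at ωB97M-V/def2-TZVP.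

We can take the shifts one at a time, each against the level of the geometry. To begin, in electronic energy in the gas phase, the change from B3LYP-D3(BJ)/def2-SVP to B3LYP-D3(BJ)/def2-TZVP//B3LYP-D3(BJ)/def2-SVP raises the barrier, counted from the separated molecules, by 3.1 kcal/mol. Next, in electronic energy in the gas phase, the change from B3LYP-D3(BJ)/def2-SVP to M06-2X/6-311+G(d,p)//B3LYP-D3(BJ)/def2-SVP raises the barrier, counted from the separated molecules, by 6.2 kcal/mol. For the remaining method, in electronic energy in the gas phase, the change from B3LYP-D3(BJ)/def2-SVP to PBE0-D3(BJ)/def2-SVP//B3LYP-D3(BJ)/def2-SVP moves the barrier, counted from the separated molecules, by 0.5 kcal/mol: the two values count as about the same.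

Where does the step lead? Across the arrow lies the product, `Cc1nnn(-c2ccc([N+](=O)[O-])cc2)c1-c1ccoc1`.

The step has a reaction energy of -56.5 kcal/mol at B3LYP-D3(BJ)/def2-SVP in the gas phase, in electronic energy, between the minima at the two ends of the path. It also has a reaction energy of -60.4 kcal/mol at ωB97M-V/def2-TZVP//B3LYP-D3(BJ)/def2-SVP in the gas phase, in electronic energy, between the minima at the two ends of the path. The separated species give a reaction energy of -69.2 kcal/mol at ωB97M-V/def2-TZVP//B3LYP-D3(BJ)/def2-SVP in the gas phase, in electronic energy, between the separate, relaxed molecules of the two sides. The blind forecast of -57.0 kcal/mol for the reaction energy in electronic energy between the separate, relaxed molecules of the two sides at ωB97M-V/def2-TZVP//B3LYP-D3(BJ)/def2-SVP in the gas phase proved 12.2 kcal/mol too high.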